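`c1ccc(O[c:5]2[n:2][n:4][cH:10][n:7][n:6]2)cc1.[CH:8]#[CH:1]`

A phenoxy group sits on C5 and a hydrogen on C10, the two carbon atoms of the six-membered ring in the reaction `c1ccc(O[c:5]2[n:2][n:4][cH:10][n:7][n:6]2)cc1.[CH:8]#[CH:1]>>c1ccc(O[C@:5]23[N:2]=[N:4][C@H:10]([N:7]=[N:6]2)[CH:1]=[CH:8]3)cc1`. As drawn, from left to right, this step is a Diels-Alder reaction of an azine with an alkyne. Each of these ring carbons lies between two ring nitrogens: N2 and N6 flank C5, while N4 and N7 flank C10. The four nitrogen atoms form two adjacent pairs, N2 with N4 and N6 with N7, and the pairs are linked to each other through C5 and C10 alone. In the partner, ethyne, C8 and C1 are joined by a triple bond and each carries one hydrogen. Two bonds form: C5-C8 joins the phenoxy-bearing carbon to one end of the alkyne, and C10-C1 joins the hydrogen-bearing carbon to the other end. Within the ring, C5-N2, C5-N6, N4-C10 and N7-C10 each drop to a single bond, while N2-N4 and N6-N7 each rise to a double bond. C8-C1 drops from a triple bond to a double bond. The product `c1ccc(O[C@:5]23[CH:8]=[CH:1][C@H:10]([N:4]=[N:2]2)[N:7]=[N:6]3)cc1` is bicyclic, with C5 and C10 as bridgeheads linked by three two-atom bridges: N2-N4, N6-N7 and C8-C1. C5 now bears the phenoxy oxygen, N2, N6 and C8; C10 bears its hydrogen, N4, N7 and C1. Gas phase, electronic energies, barriers from the separated molecules; the geometries come from B3LYP-D3(BJ)/def2-SVP. From B3LYP/def2-SVP to B3LYP-D3(BJ)/def2-SVP this step's barrier goes from 21.6 kcal/mol to 14.3 kcal/mol: by -7.3 kcal/mol. For that change the class's median is -9.1 kcal/mol over 182 steps computed alike; eight of ten lie between -10.9 kcal/mol and -7.2 kcal/mol; this step lies inside that span. For a next step computed alike expect the barrier at B3LYP-D3(BJ)/def2-SVP within 1.9 kcal/mol of its barrier at B3LYP/def2-SVP plus the class's median: eight of ten or more of the counted steps lay inside. With no median added, this step's two barriers, 21.6 kcal/mol and 14.3 kcal/mol, are 7.3 kcal/mol apart; the class's median added gives a sum of 12.5 kcal/mol, 1.8 kcal/mol away: within the allowance. This step is one of the 182 steps counted.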